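Question: which bonds are made and broken in `C/[N:7]=[C:1](CC#N)/[CH:8]=[CH:6]\[O:9][SiH:2](C)C>>C[N:7](/[C:1](CC#N)=[CH:8]\[CH:6]=[O:9])[SiH:2](C)C`, and what stands on each side of the step?

As drawn, from left to right, this step is a 1,5-shift of a silyl group from oxygen to nitrogen.

The bond to be made is N7-Si2, and the bond to be broken is O9-Si2. Each side is one neutral, open-chain molecule, and the two are isomers. The reactant is an imine at N7 and C1 whose other end is a silyl enol ether, with O9 as the oxygen that holds the silicon. The product is an aldehyde with C6 as its carbonyl carbon and O9 as its carbonyl oxygen, and its nitrogen, N7, now holds the silicon as the tertiary nitrogen of an enamine. N7 and O9 are the two ends of a five-atom chain that runs through C1, C8 and C6. In that chain, N7-C1 drops to a single bond, C1-C8 rises to a double bond, C8-C6 drops to a single bond, and C6-O9 rises to a double bond. Si2 bears one hydrogen and two methyl groups. N7 bears a methyl group. C1, the carbon next to N7, bears a cyanomethyl group.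

In this class one molecule becomes another; a single level serves throughout, B3LYP-D3(BJ)/def2-SVP in the gas phase, for geometries and harmonic frequencies too; the two reaction energies told here are taken between the reactant and the product, each at its lowest located minimum, as the product side's energy less the reactant side's. The correction of this step is +1.1 kcal/mol: its reaction energy is 2.0 kcal/mol in electronic energy and 3.1 kcal/mol with zero-point energy. Zero-point energy is what vibrations hold even at absolute zero; as many molecules leave as entered, and what changes is how stiff the vibrations are. Whatever the class, over 14,077 computed steps in which one molecule becomes another, the largest with 26 non-hydrogen atoms, the median of the corrections is 0.0 kcal/mol and four in five fall between -0.9 kcal/mol and +1.8 kcal/mol; without a class to go by, the estimate is the electronic reaction energy itself, give or take 1.8 kcal/mol. The 66 steps counted for this class have their median correction at +0.7 kcal/mol, and four in five of the corrections lie between +0.3 kcal/mol and +1.0 kcal/mol; the step told here stands over that range. The reaction energy with zero-point energy of a further step of this class is estimated by its electronic reaction energy plus 0.7 kcal/mol, the margin being 0.4 kcal/mol (how far that range reaches from its median); what the margin covers is the correction's spread, not the error of a reaction energy. On this step the coarser rule adds nothing: 2.0 kcal/mol against 3.1 kcal/mol computed, 1.1 kcal/mol apart, inside the coarser rule's margin of 1.8 kcal/mol. The class's rule on this step: 2.0 kcal/mol plus 0.7 kcal/mol gives 2.7 kcal/mol, 0.4 kcal/mol from the computed 3.1 kcal/mol, inside the class's margin of 0.4 kcal/mol; the nearer estimate is the class's; a step beyond the end of the class's range that lies nearer the median can still lie inside the class's margin, which is that range's longer side.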